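`COC(=O)C[C:6]#[N+:2][S-:5].C1CC1[CH:4]=[CH2:9]>>COC(=O)C[C:6]1=[N:2][S:5][C@H:4](C2CC2)[CH2:9]1`

`COC(=O)C[C:6]#[N+:2][S-:5].C[CH:4]=[CH2:9]>>COC(=O)C[C:6]1=[N:2][S:5][C@H:4](C)[CH2:9]1`

One class holds both reactions shown: taken from left to right as drawn, either one is a 1,3-dipolar cycloaddition of a nitrile sulfide to an alkene.

Both reactions hold the same nitrile sulfide on the left-hand side: C6 is triply bonded to N2, N2 is bonded to S5, and the formal charges are positive on N2 and negative on S5. C6 also bears a methylene group that links it to the ester group. The second molecule on the left-hand side is a terminal alkene with the double bond C4-C9, in which C9 is a methylene end. The right-hand side of each reaction is one molecule, with a five-membered ring of C6, N2, S5, C4 and C9 and no formal charges. Its new bonds are C6-C9 and S5-C4. The triple bond C6-N2 appears as a double bond on the right-hand side, and C9-C4 drops to a single bond. The one group that is changed stands on C4: a cyclopropyl group, attached through one of its three ring carbons, in the cyclopropyl member, and a methyl group in the methyl member. On the left-hand side this group sits on the alkene carbon C4. On the right-hand side it sits on the ring carbon C4, the atom that carries the new bond to S5.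

A reaction energy is, for both members, the difference between the separate, relaxed molecules of the two sides, left-hand side subtracted from right-hand side; the four numbers rest on the structures optimised at B3LYP-D3(BJ)/def2-SVP, on which the harmonic frequencies are computed at the same level; lower means further towards the negative; at 1.0 kcal/mol or less apart, two reaction energies are too close to call; the reaction energies compared come from the single level B3LYP-D3(BJ)/def2-SVP, for the gas phase; zero-point correction means adding, for each molecule, the energy that its harmonic vibrations keep at absolute zero.

The cyclopropyl member has a reaction energy of -49.8 kcal/mol in electronic energy, the methyl member one of -49.0 kcal/mol; with a difference of 0.8 kcal/mol no lower member is named.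

For the reaction energy in the zero-point-corrected energy the calculation returns -46.0 kcal/mol for the cyclopropyl member and -44.8 kcal/mol for the methyl member: the cyclopropyl member is lower in reaction energy by 1.2 kcal/mol.

The methyl member's reaction energy less the cyclopropyl member's equals the energy of an exchange on paper, in which the methyl member's reaction runs forwards and the cyclopropyl member's backwards.

As the kind of energy changes, the cyclopropyl member's reaction energy shifts by +3.8 kcal/mol, the methyl member's by +4.2 kcal/mol: the difference goes from +0.8 kcal/mol to +1.2 kcal/mol, a change of 0.4 kcal/mol.

Within the class (1,143 counted pairs from 638 reactions), 0.3 kcal/mol is the median size of a difference's change, 3.8 kcal/mol that of a reaction energy's shift; in eight pairs out of ten the change is 0.7 kcal/mol or less; ranking is possible in electronic energy for 887 pairs: in the zero-point-corrected energy the ranking comes out the same in 841, opposite in none, too close to call in 46; this pair is one of the pairs counted for the class.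

For one more pair from the class, take the difference in the zero-point-corrected energy to be its value in electronic energy: within 0.7 kcal/mol of that value eight times out of ten; in 841 of the 887 ranked pairs the lower member stays the same; one reaction energy alone shifts by 3.8 kcal/mol in the median, at least double the 0.3 kcal/mol of a difference; what is measured is the change of the kind of energy, not the error of the harmonic treatment.

Held against that rule, this pair's difference changes by 0.4 kcal/mol, within the rule's 0.7 kcal/mol; no ranking can be given in electronic energy; in the zero-point-corrected energy the cyclopropyl member is the lower.

How often such an estimate holds was counted on some computed cases of the class; for further cases it may hold less often.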